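Read the structures first: `Fc1[c:3](c(CN(CC)CCNc2nc3c([nH]2)cccc3)ccc1)[O-:6].[CH2:2]([Br:5])C=C>>n1c([nH]c2c1cccc2)NCCN(CC)Cc1cccc([c:3]1[O:6][CH2:2]C=C)F.[Br-:5]`. O6 bears the formal negative charge of the substrate and is bonded to the ring carbon C3. The two ring carbons next to C3 carry a fluorine atom and a methylene group, and that methylene group sits on a nitrogen that also bears an ethyl group. In the allyl bromide, C2 holds Br5 and a vinyl group. As drawn, O6-C2 forms and C2-Br5 breaks, and the product side holds a bromide ion. What happens here is a displacement of halide from an alkyl halide by an aryloxide.

How high is the saddle point of this step? Which kind of energy does that height belong to, and on which zero does it stand?

To give the step a first height, barriers count from the separated molecules, in gas-phase electronic energy, except where stated. Behind geometries and energies stands OrbMol v2 (a neural network potential). On this footing this step has a barrier of 6.0 kcal/mol above the separate molecules, in electronic energy. The barrier belongs to a single initial conformer.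

What becomes of that height when the kind of energy changes? Free energy is the next kind on hand, and it brings in the treatment of low modes after Grimme. That treatment places each vibration between an oscillator and a free rotor, and the softer the vibration, the closer to the rotor. The step then has a barrier of 19.9 kcal/mol above the separated molecules, in free energy (low modes treated after Grimme, 298 K, 1 atm). The barrier counted from the isolated molecules rises by 13.9 kcal/mol once free energy takes the place of electronic energy.

From where is the barrier counted? The substrate and the allyl bromide offer a second zero beside the one used so far. On that second zero this step shows a barrier of 17.3 kcal/mol above the partners' complex, in electronic energy. Counting from the complex of both partners instead of the separate molecules adds 11.3 kcal/mol to the electronic barrier. The same zero also carries a barrier of 17.8 kcal/mol above the partners' complex, in free energy. The potential approximates ωB97M-V in def2-TZVPD.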